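4-pyridyl member: `c1ccc([C:4]2=[N:6][C@H:8](c3ccncc3)[CH2:7]2)cc1>>c1ccc([C:4](/[N:6]=[CH:8]\c2ccncc2)=[CH2:7])cc1`

Cyclopropyl member: `c1ccc([C:4]2=[N:6][C@H:8](C3CC3)[CH2:7]2)cc1>>c1ccc([C:4](/[N:6]=[CH:8]\C2CC2)=[CH2:7])cc1`

One class holds both reactions shown: taken from left to right as drawn, either one is a four-electron ring opening of a 1-azetine.

Same in both reactions: a phenyl ring on C4, and the same four atoms, C4, N6, C8 and C7, at the centre of the change. The left-hand side of each is a four-membered ring of one nitrogen and three carbons. Reading round that ring, C4 is double-bonded to N6, N6 is joined to C8, C8 to C7, and C7 back to C4; C7 is a methylene carbon, and C8 is a stereocentre carrying one hydrogen and the varied group. The right-hand side of each is an open chain, reading C7, C4, N6, C8. The C7-C8 bond is gone, and it is the one bond that breaks. C7-C4 rises to a double bond, leaving C7 as a methylene end on C4. N6-C8 also rises to a double bond, and C4-N6 drops to a single bond. The stereocentre at C8 is gone on the right-hand side.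

The one group that changes from one member to the other sits on C8: a 4-pyridyl ring in the 4-pyridyl member, a cyclopropyl ring in the cyclopropyl member. On both sides it is bonded directly to an atom whose bonds change. On the left-hand side, C8 is one end of the bond that breaks; on the right-hand side, C8 is the carbon end of the new N6-C8 double bond. The ring nitrogen of the 4-pyridyl group stands across its ring from the carbon bonded to C8, and none of its bonds change.

Neither the kind of energy nor the medium changes: each number is an electronic reaction energy in the gas phase; lower means more negative or less positive, and a lower member is named only where the two differ by more than 1.0 kcal/mol; one definition serves both members: right-hand side less left-hand side, taken between the reactant and the product, each at its lowest located minimum; the structures of reactants and products were optimised once, at B3LYP-D3(BJ)/def2-SVP, and both levels use them.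

At B3LYP/def2-SVP the 4-pyridyl member shows a reaction energy of 0.5 kcal/mol, the cyclopropyl member one of -3.3 kcal/mol: the cyclopropyl member is lower in reaction energy by 3.8 kcal/mol.

At B3LYP-D3(BJ)/def2-SVP the reaction energy of the 4-pyridyl member is -1.8 kcal/mol and that of the cyclopropyl member -4.6 kcal/mol, so that the cyclopropyl member lies 2.8 kcal/mol lower.

Subtracting the 4-pyridyl member's reaction energy from the cyclopropyl member's gives the energy of a formal exchange: the cyclopropyl member's reaction forwards, the 4-pyridyl member's backwards.

From B3LYP/def2-SVP to B3LYP-D3(BJ)/def2-SVP, -2.3 kcal/mol is the shift of the 4-pyridyl member's reaction energy and -1.3 kcal/mol that of the cyclopropyl member's; with its sign, the difference is -3.8 kcal/mol before and -2.8 kcal/mol after the change, 1.0 kcal/mol apart.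

In this class, where 399 pairs of 336 reactions are counted, the median sizes are 1.0 kcal/mol for the shift of a reaction energy and 0.3 kcal/mol for the change of a difference; in eight pairs out of ten the change stays at 0.7 kcal/mol or less; of 312 pairs with a lower member at B3LYP/def2-SVP, that member is still the lower at B3LYP-D3(BJ)/def2-SVP in 297, the other one in 1, and the call is too close in 14; the pairs counted for the class include this pair.

On a further pair from this class, take the difference as it stands at B3LYP/def2-SVP and use that value at B3LYP-D3(BJ)/def2-SVP: eight pairs out of ten stay within 0.7 kcal/mol; the lower member stays the lower in 297 of 312 pairs that can be ranked; single reaction energies are shifted at least twice as much, 1.0 kcal/mol against 0.3 kcal/mol in the median; agreement between the two settings is counted; the accuracy of either level is a separate matter.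

In this pair the difference changes by 1.0 kcal/mol, outside the rule's 0.7 kcal/mol; at B3LYP/def2-SVP as at B3LYP-D3(BJ)/def2-SVP, the lower reaction energy belongs to the cyclopropyl member.

How often such an estimate holds was counted on some computed cases of the class; for further cases it may hold less often.

On the same geometries the more reliable ωB97M-V/def2-TZVP gives reaction energies of +3.1 kcal/mol for the 4-pyridyl member and 0.0 kcal/mol for the cyclopropyl member. In electronic energy the step for the 4-pyridyl member is therefore uphill, not downhill.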